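Start with what you can read off the drawing, `N#Cc1ccc([N:2]=[N+:3]=[N-:8])cc1.O=C[CH:6]=[CH2:5]>>N#Cc1ccc([N:2]2[N:3]=[N:8][CH2:5][C@@H:6]2C=O)cc1`: N2 of the azide carries a benzene ring with a cyano group para to it, N8 is the bare end of the azide chain, C6 carries the aldehyde group, and C5 is the unsubstituted end of the alkene. As drawn, from left to right, this step is a 1,3-dipolar cycloaddition of an azide to an alkene. What has to change? Two bonds form: N2-C6 and N8-C5. The product holds a ring of five atoms.

How high should the barrier be? The forecaster reasoned that the aldehyde group would reduce the barrier. It expected the electron-poor aryl group on the azide to raise it a little. And the energy of the whole step? The forecaster argued that trading two pi bonds for two sigma bonds should release energy. It expected the lost conjugation between aldehyde and alkene to offset part of that gain.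

Before any number, you need to fix the setting. The setting, unless another is named: electronic energy, ωB97M-V/def2-TZVP//B3LYP-D3(BJ)/def2-SVP, the gas phase, with a barrier measured from the separated molecules. The calculation arrives at a barrier that comes to 18.0 kcal/mol in electronic energy above the separated molecules at ωB97M-V/def2-TZVP//B3LYP-D3(BJ)/def2-SVP in the gas phase. The blind forecast of 18.0 kcal/mol for the barrier in electronic energy above the separated molecules at ωB97M-V/def2-TZVP//B3LYP-D3(BJ)/def2-SVP in the gas phase turned out exactly right, which counts as a hit.

From where is that climb counted? So far the count begins at the separated molecules. The partners can also meet first in a complex. The same saddle point then carries a barrier that comes to 22.5 kcal/mol in electronic energy above the complex of the two partners at ωB97M-V/def2-TZVP//B3LYP-D3(BJ)/def2-SVP in the gas phase. How far apart do the two zeros lie? Counted from the complex of the two partners the barrier in electronic energy at B3LYP-D3(BJ)/def2-SVP in the gas phase is 6.2 kcal/mol higher than counted from the separated molecules. The depth of the complex is no sharp number here: in a double-zeta basis close partners borrow each other's basis functions, and that lowers both the complex and the transition state by a few kcal/mol against the separated molecules.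

Now keep the structures and change the method. One set of structures, the saddle point and the minima on both sides as optimised at B3LYP-D3(BJ)/def2-SVP, gives a barrier in electronic energy above the separated molecules in the gas phase of 11.1 kcal/mol at B3LYP-D3(BJ)/def2-SVP, 14.5 kcal/mol at M06-2X/6-31G(d), 10.6 kcal/mol at PBE0-D3(BJ)/def2-SVP, 17.1 kcal/mol at ωB97X-D/6-311+G(d,p) and 18.0 kcal/mol at ωB97M-V/def2-TZVP. Take each method in turn against the one that made the geometries. Going from B3LYP-D3(BJ)/def2-SVP to M06-2X/6-31G(d)//B3LYP-D3(BJ)/def2-SVP, in electronic energy in the gas phase, raises the barrier, counted from the separated molecules, by 3.4 kcal/mol. Going from B3LYP-D3(BJ)/def2-SVP to PBE0-D3(BJ)/def2-SVP//B3LYP-D3(BJ)/def2-SVP, in electronic energy in the gas phase, moves the barrier, counted from the separated molecules, by 0.5 kcal/mol: the two values count as about the same. Going from B3LYP-D3(BJ)/def2-SVP to ωB97X-D/6-311+G(d,p)//B3LYP-D3(BJ)/def2-SVP, in electronic energy in the gas phase, raises the barrier, counted from the separated molecules, by 6.0 kcal/mol.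

What does a continuum solvent do to the count? Take the first solvent, with its two models. Going from the gas phase to a conductor-like polarizable continuum model of acetonitrile at B3LYP-D3(BJ)/def2-SVP, in electronic energy, raises the barrier, counted from the separated molecules, by 1.8 kcal/mol. Going from the gas phase to the SMD (solvation model based on density) continuum model of acetonitrile at B3LYP-D3(BJ)/def2-SVP, in electronic energy, moves the barrier, counted from the separated molecules, by 0.2 kcal/mol: the two values count as about the same. The second solvent comes next, again with two models. Going from the gas phase to a conductor-like polarizable continuum model of toluene at B3LYP-D3(BJ)/def2-SVP, in electronic energy, moves the barrier, counted from the separated molecules, by 1.0 kcal/mol: the two values count as about the same. Going from the gas phase to the SMD (solvation model based on density) continuum model of toluene at B3LYP-D3(BJ)/def2-SVP, in electronic energy, moves the barrier, counted from the separated molecules, by 0.3 kcal/mol: the two values count as about the same.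

Where does the step lead? The path ends with a reaction energy of -23.2 kcal/mol in electronic energy between the minima at the two ends of the path at ωB97M-V/def2-TZVP//B3LYP-D3(BJ)/def2-SVP in the gas phase. The geometry's own method has a reaction energy of -18.4 kcal/mol in electronic energy between the minima at the two ends of the path at B3LYP-D3(BJ)/def2-SVP in the gas phase. The two sides show a reaction energy of -27.7 kcal/mol in electronic energy between the separate, relaxed molecules of the two sides at ωB97M-V/def2-TZVP//B3LYP-D3(BJ)/def2-SVP in the gas phase. The blind forecast of -31.0 kcal/mol for the reaction energy in electronic energy between the separate, relaxed molecules of the two sides at ωB97M-V/def2-TZVP//B3LYP-D3(BJ)/def2-SVP in the gas phase turned out 3.3 kcal/mol too low.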